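Student: Which bonds have to be made and broken in `C/[CH:9]=[N+:2](/C)[O-:7].C/[N:6]=[CH:8]/CC(F)(F)F>>C[C@H:9]1[N:2](C)[O:7][C@H:8](CC(F)(F)F)[N:6]1C`, and what does each molecule bring to them?

Tutor: Two bonds have to be made, C9-N6 and O7-C8, and the drawing breaks no bond outright: two double bonds each give up one of their bonds. As drawn, from left to right, this step is a 1,3-dipolar cycloaddition of a nitrone to an imine. The nitrone has C9 double-bonded to N2, and C9 bears a methyl group and one hydrogen. N2 carries a formal positive charge and a methyl group, and O7, single-bonded to N2, carries the formal negative charge. The imine has N6 double-bonded to C8. N6 bears a methyl group, while C8 bears one hydrogen and a methylene carbon that carries the trifluoromethyl group. C9-N2 drops to a single bond, and N6-C8 drops to a single bond. The product is an uncharged five-membered ring that holds the new bonds, with stereocentres at C9 and C8. The saddle point has the exo shape, its reacting atoms forming a ring of five atoms. In this class two molecules meet at the saddle point; level, geometries and harmonic frequencies: B3LYP-D3(BJ)/def2-SVP; ideal gases, 298.15 K, 1 atm each; barriers count from the separated molecules. A Gibbs free energy of activation adds to the electronic barrier the changes in zero-point energy, thermal enthalpy and, times minus the temperature, entropy. This step's barrier goes from 14.5 kcal/mol in electronic energy to 30.3 kcal/mol in free energy: by +15.8 kcal/mol. The entropy term alone comes to +14.7 kcal/mol: at the saddle point two molecules move as one unit, and free motion has turned into vibration. Among 64 steps of this class the correction runs from +14.4 kcal/mol to +15.8 kcal/mol in four cases of five, with +15.0 kcal/mol as its median; the step told here lies at the upper end of that range. To estimate a further step of this class, add 15.0 kcal/mol to its electronic barrier and expect to be within 0.8 kcal/mol, as for at least four in five counted steps. Applied here the rule yields 29.5 kcal/mol, the calculation 30.3 kcal/mol; that leaves 0.8 kcal/mol, which is inside the margin.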